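`C[B:1](C)[O:6][C:4](C1CCC1)=[CH2:2].[CH2:9]=[O:7]`

Six atoms make up the ring in which the bonds change: B1, O6, C4, C2, C9 and O7. The step as drawn is `C[B:1](C)[O:6][C:4](C1CCC1)=[CH2:2].[CH2:9]=[O:7]>>C[B:1](C)[O:7][CH2:9][CH2:2][C:4](C1CCC1)=[O:6]`. The step drawn here, read from left to right, is an aldol addition of a boron enolate to an aldehyde over a ring of six in which boron passes from the enolate's oxygen to the aldehyde's. Partner A is `[CH2:2]=[C:4]([O:6][B:1](C)C)C1CCC1`, which bears B1, C2, C4 and O6, and partner B is `[CH2:9]=[O:7]`, which bears O7 and C9.

I read a drawing like this the way I read any scheme: atoms and connections come first, numbers later. Boron B1 carries two methyl groups and sits on O6 at the start; it ends up on O7. C4 carries a ring of four carbons, and no bond of that ring changes in the drawing. C2 is a bare methylene end, and C9 carries only two hydrogens. Now the bookkeeping. C2-C9 forms, B1-O7 forms and O6-B1 breaks. In the same step, C4-O6 rises to a double bond, C2-C4 drops to a single bond and O7-C9 drops to a single bond.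

That leaves several things open. How far is boron from each of its two oxygens at the saddle point? How far apart are the two carbons that have to join? Which of the two new bonds has come further? Which partner gives electrons? And how high is the climb?

The calculation finds the ring in a chair, with C2-C9 at 2.71 Å and B1-O7 at 1.71 Å and O6-B1 at 1.47 Å at the transition state. For the new bonds, the yardstick is a C2-C9 distance of 1.52 Å at the product end of the path and a B1-O7 distance of 1.37 Å. For the bond on its way out, it is an O6-B1 distance of 1.38 Å at the reactant end of the path.

Next come the bond orders, and here by bond order is meant the Wiberg bond order in the IAO basis, by charge the IAO charge, at B3LYP-D3(BJ)/def2-SVP. The bond order of C2-C9 at the transition state, 0.12, is smaller than that of B1-O7, 0.53. The bond on its way out is O6-B1 with a bond order of 0.87 at the transition state. Set against the two ends of the path, C2-C9 has made 12% of its change in bond order, while B1-O7 has made 41% of its change in bond order. O6-B1 has made 24% of its change in bond order. At the transition state, B1-O7 is further along than C2-C9. The remaining ring bonds are C4-O6 with a bond order of 1.15 at the transition state, C2-C4 with a bond order of 1.66 and O7-C9 with a bond order of 1.71.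

Where between reactant and product does that put the saddle point? The three forming and breaking bonds have made 26% of their change in bond order on average, and this is an early transition state.

Which way has charge moved by then? Partner B has given up 0.20 e of charge at the transition state, and partner A has taken up 0.20 e of charge at the transition state.

Now the climb. Unless the sentence names something else, read every energy as free energy (harmonic, 1 M) at M06-2X/def2-TZVP on geometries from B3LYP-D3(BJ)/def2-SVP in the gas phase and every barrier as measured from the separated molecules. For this step the calculation gives a barrier that comes to 12.7 kcal/mol in free energy (harmonic, 1 M) above the separated molecules at M06-2X/def2-TZVP//B3LYP-D3(BJ)/def2-SVP in the gas phase.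

Where does the step end? It closes with a -21.9 kcal/mol reaction energy in free energy (harmonic, 1 M) between the separate, relaxed molecules of the two sides at M06-2X/def2-TZVP//B3LYP-D3(BJ)/def2-SVP in the gas phase.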